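In `C[CH:7]([C:8]#N)[CH:3](N)[CH:1]=O>>C/[CH:7]=[CH:3]\N.N#[C:8][CH:1]=O`, C7 carries a methyl group and a cyano group, whose carbon is C8; its neighbour C3 carries an amino group; and C1, bonded to C3, is the carbon of an aldehyde group. The steps of one class all share one pattern of changing bonds between the same elements; in this step a carbon-carbon bond forms, two carbon-carbon bonds break and a carbon-carbon single bond becomes a double bond; the members are steps that start from one molecule, taken from two public data sets and computed anew. The sorting looks at the changing bonds and at which of them share an atom, at nothing beyond in the molecule; the members hold up to 10 non-hydrogen atoms. The reactant `C[CH:7]([C:8]#N)[CH:3](N)[CH:1]=O` is an open-chain molecule with no ring, and the backbone carbons C7, C3 and C1 each bear one hydrogen. C8 bears no hydrogen: it is bonded to C7 and, by a triple bond, to the nitrogen of the cyano group. C1 and C8 share no bond in the reactant; C3 and C7 stand between them along the chain. Two bonds are lost, one at each end of the C3-C7 link: C3-C1 breaks and C7-C8 breaks. C3-C7 rises to a double bond in `C/[CH:7]=[CH:3]\N`, where C7 bears the methyl group and C3 the amino group. C1-C8 forms as the new bond of `N#[C:8][CH:1]=O`, where the aldehyde carbon C1 bears the cyano group directly. At the saddle point the reacting atoms C1, C3, C7 and C8 form a ring of four atoms. In this class one molecule passes through the saddle point; level, geometries and harmonic frequencies: B3LYP-D3(BJ)/def2-SVP; an ideal gas, 298.15 K, 1 atm; barriers count from the minimum at the reactant end of the path. The Gibbs free energy of activation is the electronic barrier plus the changes in zero-point energy and thermal enthalpy, plus the entropy term, which is minus the temperature times the change in entropy. This step's barrier: 75.7 kcal/mol in electronic energy, 73.7 kcal/mol in free energy; the correction is -2.0 kcal/mol. 406 of this class's steps give a median correction of -2.1 kcal/mol; their middle four fifths span -3.5 kcal/mol to -1.0 kcal/mol; the step told here lies inside that range. With 2.1 kcal/mol taken off, the electronic barrier met the barrier in free energy within 1.4 kcal/mol in at least four of five counted steps; the same serves for a further step of the class. 75.7 kcal/mol less 2.1 kcal/mol leaves 73.6 kcal/mol; computed: 73.7 kcal/mol; the gap, 0.1 kcal/mol, lies inside the margin.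

How often such an estimate holds was counted on some computed cases of the class; for further cases it may hold less often.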